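Question: for the ring closure `C[N:2]=[N+:1]=[CH-:7].O[C:8]#[CH:9]>>C[n:2]1[cH:9][c:8](O)[cH:7][n:1]1`, how high is the barrier at each of the levels applied to the optimised geometries, and how does the number move from one level to the next?

Answer. Start from the drawn structures. In `C[N:2]=[N+:1]=[CH-:7]` a chain of three atoms reacts: C7, a terminal carbon with one hydrogen and a formal negative charge; N1 in the middle, with a formal positive charge; and N2, which carries a methyl group. In `O[C:8]#[CH:9]` the triple bond runs between C8, which bears the hydroxyl group, and C9, which bears only a hydrogen. The product `C[n:2]1[cH:9][c:8](O)[cH:7][n:1]1` is a ring in which C8 is joined to C7 and C9 to N2, so the hydroxyl carbon ends up next to the former terminal carbon, and the methyl group stays on N2. Two bonds form, C8-C7 and N2-C9. At the saddle point the reacting atoms make a ring of five atoms: C7, N1, N2, C9 and C8.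

What is still open is the height of the barrier and how it depends on the level. On the convention: barriers are counted from the separated molecules; unless something else is named they are given in electronic energy, in the gas phase, at B3LYP-D3(BJ)/def2-SVP.

The geometry's own level comes before the single points, and the dispersion-free variant before the other functional and basis set. In the calculation, on the geometries optimised at B3LYP-D3(BJ)/def2-SVP, the saddle point's and those of the minima on both sides, the barrier in electronic energy above the separated molecules in the gas phase comes to 5.8 kcal/mol at B3LYP-D3(BJ)/def2-SVP, 10.4 kcal/mol at B3LYP/def2-SVP and 11.3 kcal/mol at M06-2X/def2-TZVP.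

What does the dispersion term alone contribute? Here, at B3LYP-D3(BJ)/def2-SVP, in electronic energy, the D3(BJ) dispersion term lowers the barrier, counted from the separated molecules, by 4.6 kcal/mol.

What remains is the step to the last level in the series: in electronic energy in the gas phase, the change from B3LYP-D3(BJ)/def2-SVP to M06-2X/def2-TZVP//B3LYP-D3(BJ)/def2-SVP raises the barrier, counted from the separated molecules, by 5.4 kcal/mol.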